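Before trusting any number, look at what the drawing alone settles: `c1csc([C:5]#[N+:8][O-:1])c1.O=C/[CH:4]=[CH:3]/Cl>>O=C[C@H:4]1[C:5](c2cccs2)=[N:8][O:1][C@@H:3]1Cl`. On the left, C5 carries a thiophene ring and is joined to N8, which bears O1. In the second molecule, C4 carries the aldehyde group and C3 carries chlorine, with one hydrogen on each of these carbons. The step drawn here, read from left to right, is a 1,3-dipolar cycloaddition of a nitrile oxide to an alkene. Partner A is `[O-:1][N+:8]#[C:5]c1cccs1`, which bears O1, C5 and N8, and partner B is `O=C/[CH:4]=[CH:3]/Cl`, which bears C3 and C4. Two bonds form, C5-C4 and O1-C3, while C4-C3 drops to a single bond and C5-N8 drops from a triple to a double bond. The product holds a five-membered ring.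

None of this tells us what the saddle point looks like, so what has to be known? How far has each new bond come there, and what has become of the bonds already present? Does charge pass between the partners? What does it cost to bend each one into shape? How high is the barrier, and where does the step end?

Distances come first: the optimised saddle point has 2.18 Å for C5-C4 and 2.17 Å for O1-C3 at the transition state, and the ring closes with C5-C4 measuring 1.52 Å at the product end of the path and O1-C3 measuring 1.40 Å. By bond order is meant the Wiberg bond order in the IAO basis, by charge the IAO charge, at B3LYP-D3(BJ)/def2-SVP. The bond order of C5-C4 at the transition state, 0.31, and that of O1-C3, 0.28, are about the same. On average the two forming bonds stand at 30% of their change in bond order at the transition state, and the saddle point is early. Among the bonds already present, the calculation has C5-N8 with a bond order of 2.02 at the transition state, C4-C3 with a bond order of 1.48 and O1-N8 with a bond order of 1.38.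

Has either partner handed charge to the other at this point? The calculation places a net charge of 0.01 e on partner A at the transition state and a net charge of -0.01 e on partner B at the transition state.

Now for the cost. Here the level is ωB97M-V/def2-TZVP//B3LYP-D3(BJ)/def2-SVP in the gas phase, energies are told in free energy (harmonic, 1 atm) and a barrier is measured from the complex of the two partners, save where something else is named. The electronic distortion energy of partner B at B3LYP-D3(BJ)/def2-SVP in the gas phase, 6.1 kcal/mol, is smaller than that of partner A, 21.4 kcal/mol. The 21.4 kcal/mol of electronic energy to distort partner A, the 6.1 kcal/mol of electronic energy to distort partner B and the electronic interaction energy of -20.7 kcal/mol between them add up to the barrier of 6.8 kcal/mol in electronic energy above the separated molecules at B3LYP-D3(BJ)/def2-SVP in the gas phase. So how high is the step from the complex? The calculation arrives at a barrier that comes to 20.5 kcal/mol above the complex of the two partners, in free energy (harmonic, 1 atm) at ωB97M-V/def2-TZVP//B3LYP-D3(BJ)/def2-SVP in the gas phase. And where does it end? The path has a single stage, and its balance is a reaction energy of -36.0 kcal/mol between the minima at the two ends of the path, in free energy (harmonic, 1 atm) at ωB97M-V/def2-TZVP//B3LYP-D3(BJ)/def2-SVP in the gas phase.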